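A: Start with the drawn reactant, `CNC(=O)/[CH:4]=[CH:3]/[CH2:6][O:1][C:5](C)=[CH2:2]`. O1 joins the methylene C6 to C5, and C5 carries a methyl group and the terminal methylene C2. On the other side of C6 stands the alkene C3-C4, and C4 bears the N-methylamide group.

B: And the product?

A: `CNC(=O)[C@@H:4]([CH2:2][C:5](C)=[O:1])[CH:3]=[CH2:6]`. C2-C4 forms and O1-C6 breaks. C5-O1 rises to a double bond, a ketone carbonyl, and C6-C3 rises to a double bond, a vinyl group. C2-C5 drops to a single bond, and C3-C4 drops to a single bond as well. C4 becomes a stereocentre that holds the amide, the vinyl group and the new methylene link.

B: Six atoms take part. What shape do they have at the saddle point?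

A: There the reacting atoms form a ring of six atoms, a boat, with the amide carbonyl group s-cis to the alkene C3-C4. The geometries of the saddle point and of the minima on both sides were optimised at B3LYP-D3(BJ)/def2-SVP in the gas phase; the other levels are single points on those geometries.

B: Then two things are open. How high is the barrier, and by how much does the number differ between levels?

A: The convention comes before any energy: unless something else is named, an energy here is an electronic energy at B3LYP-D3(BJ)/def2-SVP in the gas phase, and a barrier is counted from the reactant at its lowest located minimum.

B: Give me the shifts, level by level.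

A: For this saddle point, going from B3LYP-D3(BJ)/def2-SVP to M06-2X/6-31G(d)//B3LYP-D3(BJ)/def2-SVP, in electronic energy in the gas phase, raises the barrier, counted from the reactant at its lowest located minimum, by 7.8 kcal/mol.

B: And the third level?

A: In the same way, going from B3LYP-D3(BJ)/def2-SVP to ωB97X-D/def2-SVP//B3LYP-D3(BJ)/def2-SVP, in electronic energy in the gas phase, raises the barrier, counted from the reactant at its lowest located minimum, by 7.5 kcal/mol.

B: Now the barriers themselves, in that order of levels.

A: As computed, on the geometries optimised at B3LYP-D3(BJ)/def2-SVP, the saddle point's and those of the minima on both sides, the barrier in electronic energy above the reactant at its lowest located minimum in the gas phase comes to 28.4 kcal/mol at B3LYP-D3(BJ)/def2-SVP, 36.2 kcal/mol at M06-2X/6-31G(d) and 35.9 kcal/mol at ωB97X-D/def2-SVP.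

B: What about the energy of the reaction at the geometry's own level?

A: The step has a reaction energy in electronic energy between the separate, relaxed molecules of the two sides at B3LYP-D3(BJ)/def2-SVP in the gas phase that comes to -20.6 kcal/mol.

B: And the single points?

A: The next level yields a reaction energy in electronic energy between the separate, relaxed molecules of the two sides at M06-2X/6-31G(d)//B3LYP-D3(BJ)/def2-SVP in the gas phase that comes to -20.2 kcal/mol.

B: The remaining one?

A: It has a reaction energy in electronic energy between the separate, relaxed molecules of the two sides at ωB97X-D/def2-SVP//B3LYP-D3(BJ)/def2-SVP in the gas phase that comes to -22.5 kcal/mol.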